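`[BH3-:8][NH3+:1].CS(=O)(=O)/[N:3]=[CH:2]/c1ccccc1>>[BH2:8][NH2:1].CS(=O)(=O)[NH:3][CH2:2]c1ccccc1`

`[BH3-:8][NH3+:1].CS(=O)(=O)/[N:3]=[CH:2]/C>>[BH2:8][NH2:1].CS(=O)(=O)[NH:3][CH2:2]C`

Taken from left to right as drawn, the one reaction is a transfer of two hydrogens from an amine borane to an imine and so is the other.

Swap one group and you have the other reaction: the phenyl member carries a phenyl ring on C2, and the methyl member carries a methyl group on that same atom. On the left of each arrow stand two molecules, the amine borane and an imine. In the amine borane, B8 is bonded to N1, with H8 among the hydrogens on boron and H1 among those on nitrogen; B8 carries a formal minus charge and N1 a formal plus. In the imine, C2 is double-bonded to N3, and N3 bears a methanesulfonyl group. On the right stand two neutral molecules: the boron-nitrogen compound, with two hydrogens on each of B8 and N1, and a sulfonamide. In both members, the right-hand side has two bonds that the left-hand side lacks, H1-N3 and H8-C2. Two bonds are gone, H1-N1 and B8-H8. C2-N3 drops to a single bond. The phenyl ring or methyl group sits directly on C2, one of the atoms whose bonds change, on each side of the arrow: on the left on the double-bonded carbon, on the right on the carbon that holds H8.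

Lower means more negative or less positive, and a lower member is named only where the two differ by more than 1.0 kcal/mol; right-hand side less left-hand side, taken between the separate, relaxed molecules of the two sides: that is either member's reaction energy; the four numbers rest on the structures optimised at B3LYP-D3(BJ)/def2-SVP, on which the harmonic frequencies are computed at the same level; the level B3LYP-D3(BJ)/def2-SVP and the gas phase are common to the four reaction energies; in the free energies the temperature is 298.15 K and each molecule is an ideal gas at 1 atm.

The reaction energies in electronic energy are -28.4 kcal/mol (the phenyl member) and -31.6 kcal/mol (the methyl member): a difference of 3.2 kcal/mol, and the methyl member lies lower.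

In free energy the phenyl member shows a reaction energy of -27.3 kcal/mol, the methyl member one of -29.7 kcal/mol; the difference comes to 2.4 kcal/mol, and the lower value belongs to the methyl member.

Run the methyl member's reaction forwards and the phenyl member's backwards, on paper: the energy of that exchange is the methyl member's reaction energy less the phenyl member's.

On going from electronic energy to free energy the reaction energy of the phenyl member shifts by +1.1 kcal/mol, the one of the methyl member by +1.9 kcal/mol; the difference reads -3.2 kcal/mol in electronic energy and -2.4 kcal/mol in free energy and so changes by 0.8 kcal/mol.

Within the class (151 counted pairs from 125 reactions), a reaction energy shifts by 2.0 kcal/mol in the median, a difference by 0.4 kcal/mol (sizes only); eight in ten differences change by 0.8 kcal/mol at most; 95 pairs can be ranked in electronic energy, and in free energy the ranking is unchanged in 83, reversed in none and lost, as too close, in 12; this pair is part of that count.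

Looking ahead to the next pair of this class, carry the difference in electronic energy over unchanged; eight times out of ten the difference in free energy lies within 0.8 kcal/mol of that; the lower member stays the lower in 83 of 95 pairs that can be ranked; single reaction energies are shifted at least twice as much, 2.0 kcal/mol against 0.4 kcal/mol in the median; agreement between the two settings is counted; the accuracy of the harmonic treatment is a separate matter.

This pair: a change of 0.8 kcal/mol in the difference, within the 0.8 kcal/mol that covers eight pairs in ten; and the methyl member keeps the lower reaction energy from electronic energy to free energy.

How often such an estimate holds was counted on some computed cases of the class; for further cases it may hold less often.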